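Start at the hydroxyphenyl ring at the outer end of `c1c2c([c:3]([c:7]([c:1]1[OH:5])-[c:9]1[c:2](c3c(cc(-c4ccc(cc4)O)oc3c[c:4]1[OH:6])=O)[OH:10])O)c(cc(-c1ccc(cc1)O)o2)=O`, named case A. Its para carbon bears a hydroxy group, and the carbon opposite is bonded to a pyranone ring, which is fused to a benzene ring. That benzene ring holds C9, and C9 is bonded to C7 of a partner unit, drawn with the same atoms in the same order and ending in its own hydroxyphenyl ring. Start next at the methanesulfonyl group of `N1(Cc2[s:20][c:17]3c(c2)c(n([cH:14][c:15]3-[c:13]2[cH:21]cnc[c:19]2[O:11][CH2:12]C2CC2)C)=O)CCN(S(=O)(=O)C)C[C@H]1C`, named case B. That group sits on a nitrogen of a piperazine ring carrying a methyl group, and the other ring nitrogen leads through a methylene link to a thiophene ring containing S20. The thiophene is fused to a pyridone ring with a methyl group on its nitrogen, and C15 of the pyridone is bonded to C13 of a pyridine ring. At C19 of the pyridine, O11 leads through C12 to a cyclopropane ring. Each shows a biaryl-type turn through the plane. Each axis joins a carbon of one aromatic ring to a carbon of another, with a flanking carbon on either side of each end. Energies and structures rest on a neural network potential named OrbMol v2. Next to the axis of case A, C4 bears a hydroxy group, C2 bears a hydroxy group, C1 bears a hydroxy group and C3 bears a hydroxy group. Around C13-C15 of case B, C19 bears an ether oxygen, C21 bears a hydrogen, C17 belongs to a fused ring and C14 bears a hydrogen. Oxygen stands at every flanking position of case A and at a single flanking position of case B. The molecules differ in more than the groups next to the axis. At the transition state C1 of case A faces C2 and C3 faces C4. The twist about C7-C9 of case A is about 50° before the turn, 4° at the saddle and about 55° after the turn. On the edge where C1 of case A faces C2, the closest contact at the transition state is H5···O10 at 1.49 Å. A turn about C1-O5 of case A comes with the motion, and the group joined through C4-O6 of case A turns as well. The zero is the starting minimum, with gas-phase electronic energy. This passage requires a 26.6 kcal/mol barrier for case A. One starting conformer of each molecule was followed. End minus start of case A comes to 0.0 kcal/mol, and the two count as level. A single saddle point was computed per molecule, and more may exist. At the saddle point C19 of case B faces C14 and C21 faces C17. The twist of one ring against the other of case B is about 50° before the turn, 1° in the transition structure and about 50° after the turn. At the transition state, where C19 of case B meets C14, O11···H14 is down to 1.94 Å. Where C21 of case B passes C17, H21···S20 closes to 2.25 Å at the saddle point. A turn about C19-O11 of case B comes with the motion. The potential mimics ωB97M-V in def2-TZVPD. Crossing takes a barrier of 7.4 kcal/mol for case B and a barrier of 6.1 kcal/mol for the way back of case B. The step of case B ends 1.3 kcal/mol above its start. Case A has the higher barrier, 19.2 kcal/mol above that of case B.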